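`CC(=O)[N-:8]/[N+:6](C)=[N:3]/C(F)F.CC(=O)[C:4]#[CH:5]`

Notes on one saddle point, for later. Five atoms make the ring in which the bonds change at the saddle point, N8, N6, N3, C4 and C5, and the step is drawn as `CC(=O)[N-:8]/[N+:6](C)=[N:3]/C(F)F.CC(=O)[C:4]#[CH:5]>>CC(=O)[N:8]1[N:6](C)[N:3](C(F)F)[C:4](C(C)=O)=[CH:5]1`.

Reading the left side: N8 carries the formal negative charge and an acetyl group, N6 carries the formal positive charge and a methyl group, and N3 carries the difluoromethyl group. N6 and N3 share a double bond. In the second molecule, C4 carries an acetyl group, C5 carries a hydrogen, and the two are joined by a triple bond. Reading the right side: two bonds form, N3-C4 and N8-C5. N3-N6 drops to a single bond, and C4-C5 is a double bond in the product. The step drawn here, read from left to right, is a 1,3-dipolar cycloaddition of an azimine to an alkyne.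

The saddle point and the minima on both sides were optimised at B3LYP-D3(BJ)/def2-SVP, and each other level below is a single point on those geometries. So two things are open. How high is this saddle point? And how far does that number differ from level to level?

What follows is electronic energy at B3LYP-D3(BJ)/def2-SVP in the gas phase wherever nothing else is named, with each barrier counted from the separated molecules. For the saddle point, the calculation arrives at a barrier of 2.9 kcal/mol in electronic energy above the separated molecules at B3LYP-D3(BJ)/def2-SVP in the gas phase. The first single point, with the dispersion term taken off, has a barrier of 11.1 kcal/mol in electronic energy above the separated molecules at B3LYP/def2-SVP//B3LYP-D3(BJ)/def2-SVP in the gas phase. With the dispersion term back on and another basis set comes a barrier of 2.9 kcal/mol in electronic energy above the separated molecules at B3LYP-D3(BJ)/6-31G(d)//B3LYP-D3(BJ)/def2-SVP in the gas phase. Another functional on that basis set has a barrier of 6.5 kcal/mol in electronic energy above the separated molecules at M06-2X/6-31G(d)//B3LYP-D3(BJ)/def2-SVP in the gas phase. The remaining single point, where functional and basis set both differ, has a barrier of 9.6 kcal/mol in electronic energy above the separated molecules at ωB97X-D/6-311+G(d,p)//B3LYP-D3(BJ)/def2-SVP in the gas phase.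

Now the two ends of the step. How much energy separates the left side from the right? The starting entry is a reaction energy in electronic energy between the separate, relaxed molecules of the two sides at B3LYP-D3(BJ)/def2-SVP in the gas phase that comes to -75.7 kcal/mol. The first single point has a reaction energy in electronic energy between the separate, relaxed molecules of the two sides at B3LYP/def2-SVP//B3LYP-D3(BJ)/def2-SVP in the gas phase that comes to -67.0 kcal/mol. Next comes a reaction energy in electronic energy between the separate, relaxed molecules of the two sides at B3LYP-D3(BJ)/6-31G(d)//B3LYP-D3(BJ)/def2-SVP in the gas phase that comes to -74.2 kcal/mol. The entry after that is a reaction energy in electronic energy between the separate, relaxed molecules of the two sides at M06-2X/6-31G(d)//B3LYP-D3(BJ)/def2-SVP in the gas phase that comes to -79.2 kcal/mol. The remaining one is a reaction energy in electronic energy between the separate, relaxed molecules of the two sides at ωB97X-D/6-311+G(d,p)//B3LYP-D3(BJ)/def2-SVP in the gas phase that comes to -74.4 kcal/mol.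

Back to the barrier, with each level set against the geometry's own, in the same order. The dispersion term comes up for its own line: at B3LYP-D3(BJ)/def2-SVP, in electronic energy, the D3(BJ) dispersion term lowers the barrier, counted from the separated molecules, by 8.2 kcal/mol. For the change of basis set, going from B3LYP-D3(BJ)/def2-SVP to B3LYP-D3(BJ)/6-31G(d)//B3LYP-D3(BJ)/def2-SVP, in electronic energy in the gas phase, moves the barrier, counted from the separated molecules, by 0.0 kcal/mol, which counts as about the same. For the change of functional on that basis set, going from B3LYP-D3(BJ)/def2-SVP to M06-2X/6-31G(d)//B3LYP-D3(BJ)/def2-SVP, in electronic energy in the gas phase, raises the barrier, counted from the separated molecules, by 3.6 kcal/mol. Finally, where both differ, going from B3LYP-D3(BJ)/def2-SVP to ωB97X-D/6-311+G(d,p)//B3LYP-D3(BJ)/def2-SVP, in electronic energy in the gas phase, raises the barrier, counted from the separated molecules, by 6.7 kcal/mol.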